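`C[C@H]1CC/[C:2]1=[N:5]\[OH:1]`

Notes to self on the bonds to track: O1-H1 breaks and N5-H1 forms. H1 leaves the oxygen and ends up on the neighbouring nitrogen, all within one molecule.

The starting material is `C[C@H]1CC/[C:2]1=[N:5]\[OH:1]`, a four-membered carbon ring carrying a methyl group on the carbon next to C2. C2 is drawn doubly bonded to N5, and N5 carries O1 with its hydrogen H1. The product is `C[C@H]1CC[C+:2]1[NH:5][O-:1]`. As drawn, O1 now has a negative formal charge, C2 a positive one, and C2-N5 drops to a single bond. The carbon ring and the methyl group are untouched.

O1 and N5 are direct neighbours, so H1 has only one bond's width to travel. At the saddle point the reacting atoms O1, N5 and H1 form a ring of three atoms.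

The saddle point and the minima on both sides of it were optimised at B3LYP-D3(BJ)/def2-SVP in the gas phase; the other levels are single points on those geometries.

Questions to keep open while reading on. How high is the barrier for this hydrogen shift? What does the product cost against the reactant? How does each number move when the level is changed?

Convention for everything below: energies are given in electronic energy at B3LYP-D3(BJ)/def2-SVP in the gas phase, unless something else is named, and a barrier is counted from the minimum at the reactant end of the path.

Starting with the geometry's own level, the calculation gives a barrier in electronic energy above the minimum at the reactant end of the path at B3LYP-D3(BJ)/def2-SVP in the gas phase that comes to 55.9 kcal/mol. For the two ends of the path it gives a 10.9 kcal/mol reaction energy in electronic energy between the minima at the two ends of the path at B3LYP-D3(BJ)/def2-SVP in the gas phase.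

Next, the same level with the dispersion term taken off. The calculation then gives a barrier in electronic energy above the minimum at the reactant end of the path at B3LYP/def2-SVP//B3LYP-D3(BJ)/def2-SVP in the gas phase that comes to 55.8 kcal/mol. Set against the starting value, at B3LYP-D3(BJ)/def2-SVP, in electronic energy, the D3(BJ) dispersion term moves the barrier, counted from the minimum at the reactant end of the path, by 0.1 kcal/mol, which counts as about the same. The two minima are now separated by an 11.1 kcal/mol reaction energy in electronic energy between the minima at the two ends of the path at B3LYP/def2-SVP//B3LYP-D3(BJ)/def2-SVP in the gas phase.

Then the third level in the set. Here the calculation gives a barrier in electronic energy above the minimum at the reactant end of the path at M06-2X/def2-TZVP//B3LYP-D3(BJ)/def2-SVP in the gas phase that comes to 57.8 kcal/mol. For the product against the reactant it gives a 14.5 kcal/mol reaction energy in electronic energy between the minima at the two ends of the path at M06-2X/def2-TZVP//B3LYP-D3(BJ)/def2-SVP in the gas phase. As for the shift in the barrier, going from B3LYP-D3(BJ)/def2-SVP to M06-2X/def2-TZVP//B3LYP-D3(BJ)/def2-SVP, in electronic energy in the gas phase, raises the barrier, counted from the minimum at the reactant end of the path, by 1.9 kcal/mol.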